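`CC/[CH:2]=[CH:9]/[CH2:3][B:8](CC)CC>>CC[C@H:2]([CH:9]=[CH2:3])[B:8](CC)CC`

`CC[B:8](CC)[CH2:3]/[CH:9]=[CH:2]/OC(F)(F)F>>CC[B:8](CC)[C@@H:2](OC(F)(F)F)[CH:9]=[CH2:3]`

The pair shown is made of two reactions of a single class: each time, from left to right as drawn, a 1,3-borotropic shift of an allylboron compound.

The single change between the two structures is the group on C2: an ethyl group in the ethyl member, and a trifluoromethoxy group, bound to C2 through its oxygen atom, in the trifluoromethoxy member. On the left-hand side of each reaction stands an allylboron compound with a three-carbon chain: B8 is bonded to the methylene carbon C3, C3 to C9, and C9 by a double bond to C2. On the right-hand side stands an isomer in which C2 is a stereocentre as drawn and C3 is a terminal methylene end.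

For both reactions, the right-hand side has the bond B8-C2, which forms, and has lost the bond B8-C3, which breaks. C3-C9 rises to a double bond, and C9-C2 drops to a single bond.

The changed group sits directly on an atom whose bonds change. On the left-hand side it stands on the alkene carbon C2, and C3 and C9 lie between C2 and B8. On the right-hand side it stands on C2 next to B8, on the carbon that holds the new bond to boron.

The same structures, optimised at B3LYP-D3(BJ)/def2-SVP, are used for both kinds of energy, and the harmonic frequencies come from that level; one definition serves both members: right-hand side less left-hand side, taken between the reactant and the product, each at its lowest located minimum; two reaction energies within 1.0 kcal/mol of each other are too close to call; otherwise the more negative one is named as the lower; what is compared throughout is the reaction energy at B3LYP-D3(BJ)/def2-SVP in the gas phase; in the free energies the temperature is 298.15 K and each molecule is an ideal gas at 1 atm.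

For the reaction energy in electronic energy the calculation returns 3.3 kcal/mol for the ethyl member and 0.5 kcal/mol for the trifluoromethoxy member; the trifluoromethoxy member's reaction energy is the lower of the two, by 2.8 kcal/mol.

In free energy the ethyl member shows a reaction energy of 5.5 kcal/mol, the trifluoromethoxy member one of 0.4 kcal/mol; the difference comes to 5.1 kcal/mol, and the lower value belongs to the trifluoromethoxy member.

The trifluoromethoxy member's reaction energy less the ethyl member's equals the energy of an exchange on paper, in which the trifluoromethoxy member's reaction runs forwards and the ethyl member's backwards.

On going from electronic energy to free energy the reaction energy of the ethyl member shifts by +2.2 kcal/mol, the one of the trifluoromethoxy member by -0.1 kcal/mol; with its sign, the difference is -2.8 kcal/mol before and -5.1 kcal/mol after the change, 2.3 kcal/mol apart.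

For this class the count runs over 128 pairs, which draw on 93 reactions: by size, reaction energies shift by 0.7 kcal/mol in the median and differences change by 1.3 kcal/mol; eight in ten differences change by no more than 2.0 kcal/mol; for the 103 pairs that can be ranked in electronic energy, the ranking in free energy is the same in 96, reversed in none and too close to call in 7; the pairs counted for the class include this pair.

Given a further pair from this class, the difference in free energy can be put equal to the one in electronic energy, a rule that is off by 2.0 kcal/mol or less eight times out of ten; of the 103 ranked pairs the ranking survives in 96; single reaction energies are shifted no more than differences in this class: 0.7 kcal/mol against 1.3 kcal/mol in the median; what is measured is the change of the kind of energy, not the error of the harmonic treatment.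

This pair's own difference changes by 2.3 kcal/mol between the two settings, outside the rule's 2.0 kcal/mol; in electronic energy as in free energy, the lower reaction energy belongs to the trifluoromethoxy member.

How often such an estimate holds was counted on some computed cases of the class; for further cases it may hold less often.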